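The bonds to be made and broken can be read from `CC(C)[SiH2:7][C:4](C)=[O:8]>>CC(C)[SiH2:7][O:8][C:4]C`: Si7-C4 breaks and Si7-O8 forms. The silicon atom Si7 keeps its isopropyl group and its two hydrogens, and C4 keeps its methyl group. O8 is doubly bonded to C4 on the left; on the right it is bonded to both C4 and Si7, and C4 has two neighbours, O8 and its methyl carbon. C4-O8 drops to a single bond. As drawn, from left to right, this step is a 1,2-shift of silicon from carbon to oxygen in an acylsilane.

How high is the saddle point that separates these two structures? How far does that height move when the kind of energy is changed, and when the same geometries are taken to other levels? And where does the step end?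

Barriers are counted from the reactant at its lowest located minimum; unless something else is named they are given in electronic energy, in the gas phase, at ωB97M-V/def2-TZVP//B3LYP-D3(BJ)/def2-SVP. For this step the calculation gives a barrier of 29.3 kcal/mol in electronic energy above the reactant at its lowest located minimum at ωB97M-V/def2-TZVP//B3LYP-D3(BJ)/def2-SVP in the gas phase.

The first correction is the zero-point energy, and with it the calculation has a barrier of 28.4 kcal/mol in electronic energy with zero-point energy above the reactant at its lowest located minimum at ωB97M-V/def2-TZVP//B3LYP-D3(BJ)/def2-SVP in the gas phase. Enthalpy comes next, with a barrier of 28.1 kcal/mol in enthalpy above the reactant at its lowest located minimum at ωB97M-V/def2-TZVP//B3LYP-D3(BJ)/def2-SVP in the gas phase. The next kind is free energy, where the harmonic treatment yields a barrier of 29.2 kcal/mol in free energy (harmonic, 1 atm) above the reactant at its lowest located minimum at ωB97M-V/def2-TZVP//B3LYP-D3(BJ)/def2-SVP in the gas phase. The treatment of low modes after Grimme places each vibration's entropy between that of a harmonic oscillator and that of a free rotor, closer to the rotor the softer the vibration, while zero-point energy and enthalpy stay harmonic. Applied to this saddle point, that treatment gives a barrier of 28.8 kcal/mol in free energy (low modes after Grimme, 1 atm) above the reactant at its lowest located minimum at ωB97M-V/def2-TZVP//B3LYP-D3(BJ)/def2-SVP in the gas phase. The standard state is the remaining choice. With the harmonic treatment it brings a barrier of 29.2 kcal/mol in free energy (harmonic, 1 M) above the reactant at its lowest located minimum at ωB97M-V/def2-TZVP//B3LYP-D3(BJ)/def2-SVP in the gas phase. With the low modes after Grimme it brings a barrier of 28.8 kcal/mol in free energy (low modes after Grimme, 1 M) above the reactant at its lowest located minimum at ωB97M-V/def2-TZVP//B3LYP-D3(BJ)/def2-SVP in the gas phase.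

The geometries can also be kept while the level of the energy is exchanged. On the geometries optimised at B3LYP-D3(BJ)/def2-SVP, the saddle point's and those of the minima on both sides, the barrier in electronic energy above the reactant at its lowest located minimum in the gas phase comes to 36.6 kcal/mol at B3LYP-D3(BJ)/def2-SVP, 34.6 kcal/mol at B3LYP-D3(BJ)/6-31G(d), 34.1 kcal/mol at M06-2X/6-311+G(d,p), 32.1 kcal/mol at PBE0-D3(BJ)/def2-TZVP and 29.3 kcal/mol at ωB97M-V/def2-TZVP. Each of these can be set against the level of the geometries themselves. In electronic energy in the gas phase, the change from B3LYP-D3(BJ)/def2-SVP to B3LYP-D3(BJ)/6-31G(d)//B3LYP-D3(BJ)/def2-SVP lowers the barrier, counted from the reactant at its lowest located minimum, by 2.0 kcal/mol. Next, in electronic energy in the gas phase, the change from B3LYP-D3(BJ)/def2-SVP to M06-2X/6-311+G(d,p)//B3LYP-D3(BJ)/def2-SVP lowers the barrier, counted from the reactant at its lowest located minimum, by 2.5 kcal/mol. Last in this series, in electronic energy in the gas phase, the change from B3LYP-D3(BJ)/def2-SVP to PBE0-D3(BJ)/def2-TZVP//B3LYP-D3(BJ)/def2-SVP lowers the barrier, counted from the reactant at its lowest located minimum, by 4.5 kcal/mol.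

The path shows a reaction energy in electronic energy between the minima at the two ends of the path at B3LYP-D3(BJ)/def2-SVP in the gas phase that comes to 32.8 kcal/mol. The step ends with a reaction energy in electronic energy between the minima at the two ends of the path at ωB97M-V/def2-TZVP//B3LYP-D3(BJ)/def2-SVP in the gas phase that comes to 26.4 kcal/mol.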